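`N[C:3](=[C:6]=[NH:5])[C:9](=[O:4])[OH:8]`

The bonds to be made and broken are O8-C6 and C9-O8 in `N[C:3](=[C:6]=[NH:5])[C:9](=[O:4])[OH:8]>>[H]/[N:5]=[C:6](\[OH:8])[C:3](N)=[C:9]=[O:4]`: what barrier does this step have in two kinds of calculation, and where does it stand among the steps of its class? A carbon-oxygen bond forms, a carbon-oxygen bond breaks, a carbon-carbon single bond becomes a double bond and a carbon-carbon double bond becomes a single bond: this step and the other members of its class, steps that start from one molecule, taken from two public data sets and computed anew, share this pattern of bonds. In the steps of one class the same bonds change and the same ones share an atom; the members have at most 10 non-hydrogen atoms.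

The reactant is a ketenimine. C3 carries an amino group and the carboxylic acid carbon C9, and it stands in a double bond to C6, which stands in a double bond to N5; N5 bears one hydrogen. C6, the central carbon of this cumulated chain, bears nothing beyond C3 and N5. C9 holds the carbonyl oxygen O4 and the hydroxyl oxygen O8. The hydroxyl group crosses from C9 to C6: O8-C6 forms and C9-O8 breaks. C3-C6 drops to a single bond, and C9-C3 rises to a double bond. At the saddle point, C3, C6, O8 and C9 form a ring of four atoms, with N5 and O4 outside it. The product is a ketene: C9 now has double bonds to C3 and O4, and C6 is an imine carbon that bears the hydroxyl group.

Gas phase, electronic energies, barriers from the minimum at the reactant end of the path; the geometries come from B3LYP-D3(BJ)/def2-SVP. This step's barrier is 38.6 kcal/mol at M06-2X/def2-TZVP and 36.0 kcal/mol at ωB97M-V/def2-TZVP: it moves by -2.6 kcal/mol. The 302 steps of its class computed alike show -3.6 kcal/mol in the median for that change, eight of ten between -4.7 kcal/mol and -2.9 kcal/mol: this step lies over the upper end of that span. The barrier at ωB97M-V/def2-TZVP of a next step computed alike is estimated by its barrier at M06-2X/def2-TZVP with the class's median added, give or take 1.1 kcal/mol: the sum lay that near in eight of ten or more of the steps counted. For this step the sum of 38.6 kcal/mol and the median is 35.0 kcal/mol; the barrier at ωB97M-V/def2-TZVP is 36.0 kcal/mol, 1.0 kcal/mol away, within the allowance; without the median the distance is 2.6 kcal/mol; the allowance is the longer of the span's two sides from the median, so a step beyond the end nearer the median can still lie within the allowance. This step is itself among the 302 steps counted.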